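`C[C:3](=O)[C:5](=O)[C:2]#[CH:9]`

Look at the bonds that have to change, and you will see the whole step. C3-C9 forms, and C5-C3 breaks. The reactant is `C[C:3](=O)[C:5](=O)[C:2]#[CH:9]`, and the product is `C[C:3](=O)[CH:9]=[C:2]=[C:5]=O`. What does that mean in words? The acetyl group, whose carbonyl carbon is C3, leaves the neighbouring carbonyl carbon C5 and arrives at C9, the terminal carbon of the alkyne, which keeps its hydrogen. Two further bonds change with it: C5-C2 rises to a double bond, and C2-C9 drops to a double bond. You end with a chain of cumulated double bonds running from C9 through C2 and C5 to oxygen.

Which atoms take part at the saddle point? C3, C5, C2 and C9, and there the reacting atoms form a ring of four atoms. The saddle point and the minima on both sides of it were optimised at B3LYP-D3(BJ)/def2-SVP in the gas phase; every other level you will hear about is a single point on those structures.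

Now the open questions. How high is the barrier of this acetyl shift at the level that found the structures? What do the other two levels give for it, and for the reaction energy? By how much does each differ from the geometry's own level?

You need a convention for the energies: barriers are counted from the minimum at the reactant end of the path; unless something else is named they are given in electronic energy, in the gas phase, at B3LYP-D3(BJ)/def2-SVP.

Take the barriers level by level: keeping the structures of the saddle point and of the minima on both sides as B3LYP-D3(BJ)/def2-SVP gave them, the barrier in electronic energy above the minimum at the reactant end of the path in the gas phase is 60.0 kcal/mol at B3LYP-D3(BJ)/def2-SVP, 61.1 kcal/mol at B3LYP/def2-SVP and 63.8 kcal/mol at M06-2X/def2-TZVP.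

Next, the reaction energies, in the same order of levels. With the geometry's own level you get a reaction energy of -7.8 kcal/mol in electronic energy between the minima at the two ends of the path at B3LYP-D3(BJ)/def2-SVP in the gas phase. Leave out the dispersion term and the calculation finds a reaction energy of -7.9 kcal/mol in electronic energy between the minima at the two ends of the path at B3LYP/def2-SVP//B3LYP-D3(BJ)/def2-SVP in the gas phase. The third level yields a reaction energy of -3.7 kcal/mol in electronic energy between the minima at the two ends of the path at M06-2X/def2-TZVP//B3LYP-D3(BJ)/def2-SVP in the gas phase.

What remains are the shifts of the barrier. For the level without the dispersion term, in electronic energy in the gas phase, the change from B3LYP-D3(BJ)/def2-SVP to B3LYP/def2-SVP//B3LYP-D3(BJ)/def2-SVP raises the barrier, counted from the minimum at the reactant end of the path, by 1.2 kcal/mol. And for the third level, in electronic energy in the gas phase, the change from B3LYP-D3(BJ)/def2-SVP to M06-2X/def2-TZVP//B3LYP-D3(BJ)/def2-SVP raises the barrier, counted from the minimum at the reactant end of the path, by 3.9 kcal/mol.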